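Let us draw the step on the board: `C/[C:4](=[N:7]\c1cc(F)cc(F)c1)[O:9][c:5]1ccccc1>>C[C:4]([N:7](c1cc(F)cc(F)c1)[c:5]1ccccc1)=[O:9]`.

The forecaster thought of a substitution at an aromatic carbon with N7 as the internal nucleophile. The step drawn here, read from left to right, is a Chapman rearrangement. As drawn, C5-N7 forms and C5-O9 breaks, so the phenyl ring moves from O9 to N7. The ring on O9 bears no substituent, and the ring on N7 bears two fluorines.

The forecaster pictured N7 attacking the ipso carbon C5 and pushing O9 off the ring. It reasoned that O9 would stay on C4 as the new carbonyl oxygen. The forecaster argued that this substitution would be hard. It reasoned that nothing on the plain phenyl ring would stabilise negative charge building at C5. The forecaster thought that the two fluorines would pull density out of the nitrogen lone pair and make N7 a weaker nucleophile. It argued that the tight array of C4, N7, C5 and O9 would cost energy as well. The forecaster concluded that these costs would decide the height of the barrier.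

The forecaster expected C5-N7 and C5-O9 both to be considerably stretched beyond normal single bonds. It reasoned that C5-O9 should be somewhat shorter than C5-N7 because it would already have begun to break, but that reason is mistaken, since a bond lengthens as it breaks. The forecaster inferred that making and breaking should be roughly balanced, and that the transition state should sit centrally between reactant and product.

Let us leave all of that on the left of the board and fill the right side, one question at a time. We start by agreeing on one convention: unless something else is named, an energy here is an electronic energy at ωB97M-V/def2-TZVP on geometries from B3LYP-D3(BJ)/def2-SVP in the gas phase, and a barrier is counted from the reactant at its lowest located minimum.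

Now the climb itself. The calculation gives a barrier of 44.2 kcal/mol in electronic energy above the reactant at its lowest located minimum at ωB97M-V/def2-TZVP//B3LYP-D3(BJ)/def2-SVP in the gas phase. The blind forecast of 39.0 kcal/mol for the barrier in electronic energy above the reactant at its lowest located minimum at ωB97M-V/def2-TZVP//B3LYP-D3(BJ)/def2-SVP in the gas phase lies 5.2 kcal/mol under the calculated value. Beside it we set a reaction energy in electronic energy between the separate, relaxed molecules of the two sides at ωB97M-V/def2-TZVP//B3LYP-D3(BJ)/def2-SVP in the gas phase that comes to -13.8 kcal/mol.

Next we look at the saddle point, which carries a single imaginary frequency of 606i cm-1. The path runs in one stage. We ask how that motion is shared out between the two bonds. C5-N7 makes up 37% of the stretching of the two forming and breaking bonds in the imaginary mode, and C5-O9 makes up 63% of the stretching of the two forming and breaking bonds in the imaginary mode.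

We take the lengths one bond at a time, beginning on the nitrogen side. The product has C5-N7 measuring 1.43 Å at the product end of the path, and the optimised saddle point has C5-N7 measuring 1.87 Å at the transition state. The forecast of 2.00 Å for C5-N7 is 0.13 Å longer than the calculated value and counts as a hit.

On the oxygen side we write down C5-O9 measuring 1.39 Å at the reactant end of the path, and beneath it C5-O9 measuring 1.77 Å at the transition state. The forecast of 1.88 Å for C5-O9 is 0.11 Å longer than the calculated value and counts as a hit.

Lengths are one ruler, and we want a second one for the electrons: bond orders are Wiberg bond orders in the IAO basis and charges are IAO charges, at B3LYP-D3(BJ)/def2-SVP. The ipso carbon pairs C5 with a charge of 0.20 e at the reactant end of the path with C5 with a charge of 0.23 e at the transition state. The oxygen shows O9 with a charge of -0.31 e at the reactant end of the path and then O9 with a charge of -0.38 e at the transition state. The nitrogen shows N7 with a charge of -0.32 e at the reactant end of the path and then N7 with a charge of -0.24 e at the transition state.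

There is also the middle of the drawing to look at. In the drawn structures O9-C4 rises to a double bond and C4-N7 drops to a single bond. At the saddle point the calculation has O9-C4 with a bond order of 1.33 and C4-N7 with a bond order of 1.47. For the two bonds at the ipso carbon it has C5-N7 with a bond order of 0.48 and C5-O9 with a bond order of 0.52.

That leaves the last question on the board, how far along the path this structure stands. C5-N7 has made 47% of its change in bond order, and C5-O9 has made 46% of its change in bond order. On average the two forming and breaking bonds stand at 47% of their change in bond order. The blind forecast that the transition state would be central holds: the saddle point is central.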